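Here is the step on the board: `C[CH:8]=[N+:3]=[N-:2].C1COC([C:6]#[CH:5])O1>>C[C@H:8]1[N:3]=[N:2][C:6](C2OCCO2)=[CH:5]1`. The forecaster reasoned at once that C8 would be the nucleophilic end of the dipole and that C5 would be the electrophilic end of the alkyne. As drawn, from left to right, this step is a 1,3-dipolar cycloaddition of a diazo compound to an alkyne. Partner A is `C[CH:8]=[N+:3]=[N-:2]`, which bears N2, N3 and C8, and partner B is `[CH:5]#[C:6]C1OCCO1`, which bears C5 and C6.

Let us read the drawing slowly. C8 carries a methyl group and one hydrogen, and it is doubly bonded to N3, which stands between C8 and N2. N3 bears the formal positive charge and N2 the formal negative one. On the other side, C5 is the terminal carbon of the triple bond, and C6 carries a five-membered ring with two oxygens in it. Two bonds form, C8-C5 and N2-C6, and they close a five-membered ring. C8-N3 drops to a single bond in the product, and C5-C6 drops to a double bond.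

With that in front of us, we can follow the rest of the forecast. The forecaster inferred that C8-C5 should be the more advanced bond at the transition state and that N2-C6 should stay longer. It assumed that the acetal on C6 would withdraw only weakly. It reasoned that the alkyne would be a modest partner, and it guessed the barrier from that. The forecaster argued that forming two new bonds at the cost of one pi bond in each partner would make the ring closure strongly downhill. It concluded that the transition state should be early, with the reacting atoms still far apart.

Now we turn to the calculation and take the path as a whole. The path runs in one stage, and its saddle point has a single imaginary frequency of 440i cm-1. Which motions make up that mode? C8-C5 makes up 67% of the stretching of the two forming bonds in the imaginary mode, and N2-C6 makes up 33% of the stretching of the two forming bonds in the imaginary mode.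

Let us put a ruler on the carbon-carbon contact at that saddle point. The optimised structure has C8-C5 measuring 2.24 Å at the transition state, against C8-C5 measuring 1.49 Å at the product end of the path. The blind forecast of 2.25 Å for C8-C5 at the transition state came out 0.01 Å too long, which counts as a hit. Next comes the contact between nitrogen and carbon. Here the calculation has N2-C6 measuring 2.38 Å, against N2-C6 measuring 1.43 Å at the product end of the path. The blind forecast of 2.45 Å for N2-C6 at the transition state came out 0.07 Å too long, which counts as a hit.

For the next question we need our terms. By bond order is meant the Wiberg bond order in the IAO basis, by charge the IAO charge, at B3LYP-D3(BJ)/def2-SVP. How far have the bonds come, then? At the saddle point the new bonds show a C8-C5 bond order of 0.30 at the transition state and an N2-C6 bond order of 0.22. Among the bonds the partners bring along, we read a C8-N3 bond order of 1.31, a C5-C6 bond order of 2.58 and an N3-N2 bond order of 2.29. C8-C5 stands at 29% of its change in bond order, and N2-C6 stands at 20% of its change in bond order. The two forming bonds have made 25% of their change in bond order on average, and the calculation adds a synchronicity of 0.82 at the transition state. The blind forecast that the transition state would be early holds: the saddle point is early.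

What about charge across the two partners? Partner A has given up 0.13 e of charge at the transition state, and partner B has taken up 0.13 e of charge at the transition state.

That leaves the energies. What follows is electronic energy at ωB97M-V/def2-TZVP on geometries from B3LYP-D3(BJ)/def2-SVP in the gas phase, with each barrier counted from the complex of the two partners, wherever nothing else is named. The frontier orbitals give a gap of 6.3 eV from the HOMO of partner A to the LUMO of partner B at B3LYP-D3(BJ)/def2-SVP and a gap of 6.1 eV from the HOMO of partner B to the LUMO of partner A at B3LYP-D3(BJ)/def2-SVP. For the ring closure from end to end, the calculation has a reaction energy of -57.4 kcal/mol at ωB97M-V/def2-TZVP//B3LYP-D3(BJ)/def2-SVP in the gas phase, in electronic energy, between the minima at the two ends of the path. Last comes the climb to the saddle point, and for that we write down a 16.5 kcal/mol barrier at ωB97M-V/def2-TZVP//B3LYP-D3(BJ)/def2-SVP in the gas phase, in electronic energy, above the complex of the two partners. The blind forecast of 15.0 kcal/mol for the barrier in electronic energy above the complex of the two partners at ωB97M-V/def2-TZVP//B3LYP-D3(BJ)/def2-SVP in the gas phase came out 1.5 kcal/mol too low, which counts as a hit.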